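Start with what the drawing allows. In `[O:2]=[C:1](O)O`, C1 carries two hydroxyl groups and a double bond to O2. In `[CH2:5]=[C:4](C)[CH3:8]`, C4 carries a methyl group, the methylene end C5 through its double bond, and C8, a second methyl group, which holds H8. What must change to reach `[CH2:8]=[C:4](C)[CH2:5][C:1](O)(O)[OH:2]`? C1-C5 forms. C8-H8 breaks and O2-H8 forms, which carries H8 from carbon to oxygen. C4-C5 drops to a single bond, C8-C4 rises to a double bond, and C1-O2 drops to a single bond. The drawn product therefore has three hydroxyl groups on C1, and its double bond now lies between C4 and C8. At the saddle point, the reacting atoms C1, C5, C4, C8, H8 and O2 form a ring of six atoms.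

Where does that saddle point come from? It was optimised at B3LYP-D3(BJ)/def2-SVP, as were the minima on both sides, and every other level here is a single point on those geometries. A sceptic now has two questions. How high is the barrier for this step, and how far does that number differ from level to level? Unless something else is named, an energy here is an electronic energy at B3LYP-D3(BJ)/def2-SVP in the gas phase, and a barrier is counted from the separated molecules. The geometry's own level brings a barrier in electronic energy above the separated molecules at B3LYP-D3(BJ)/def2-SVP in the gas phase that comes to 41.5 kcal/mol.

What do the single points give? The one that keeps the basis set yields a barrier in electronic energy above the separated molecules at B3LYP/def2-SVP//B3LYP-D3(BJ)/def2-SVP in the gas phase that comes to 47.0 kcal/mol. Two single points remain, each with another basis set as well. The first of them yields a barrier in electronic energy above the separated molecules at M06-2X/def2-TZVP//B3LYP-D3(BJ)/def2-SVP in the gas phase that comes to 45.8 kcal/mol. The second yields a barrier in electronic energy above the separated molecules at ωB97M-V/def2-TZVP//B3LYP-D3(BJ)/def2-SVP in the gas phase that comes to 46.3 kcal/mol.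

How large is each shift against the level of the geometry, and in which direction? Taking the single points in the same order, in electronic energy in the gas phase, the change from B3LYP-D3(BJ)/def2-SVP to B3LYP/def2-SVP//B3LYP-D3(BJ)/def2-SVP raises the barrier, counted from the separated molecules, by 5.5 kcal/mol. For the next one, in electronic energy in the gas phase, the change from B3LYP-D3(BJ)/def2-SVP to M06-2X/def2-TZVP//B3LYP-D3(BJ)/def2-SVP raises the barrier, counted from the separated molecules, by 4.3 kcal/mol. For the last, in electronic energy in the gas phase, the change from B3LYP-D3(BJ)/def2-SVP to ωB97M-V/def2-TZVP//B3LYP-D3(BJ)/def2-SVP raises the barrier, counted from the separated molecules, by 4.8 kcal/mol.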